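How does sulfur dioxide come out of this ring, and how high is the climb on the way there?

Let us start at the reactant end of the path, with the ring intact, and read the drawing from left to right: `CC(C)(C)O[C:9]1=[CH:7][CH2:5][S:3](=O)(=O)[C@@H:8]1C>>CC(C)(C)O/[C:9](=[CH:8]/C)[CH:7]=[CH2:5].O=[S:3]=O`. The reactant holds a five-membered ring. Going round it from the sulfur, S3 is bonded to C5, C5 to C7, C7 to C9 by a double bond, C9 to C8, and C8 back to S3. S3 carries two doubly bound oxygens. C9 bears the tert-butoxy group through its oxygen, and C8 bears a methyl group and is a stereocentre, whereas C5 is a plain ring methylene. The two carbons bonded to S3 are therefore drawn differently.

As drawn, from left to right, this step is a cheletropic loss of sulfur dioxide from a 3-sulfolene to a diene.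

As drawn, two bonds break, C8-S3 and C5-S3, and S3 leaves with both of its oxygens as `O=S=O`. In the same step, C8-C9 rises to a double bond, C7-C5 rises to a double bond, and C9-C7 drops to a single bond. The four carbons C8, C9, C7 and C5 form one unbroken chain on both sides of the arrow. In the diene on the right, `[CH2:5]=[CH:7]/[C:9](=[CH:8]\C)OC(C)(C)C`, C9 still carries the tert-butoxy group, C8 still carries the methyl group, and C5 has become a methylene end.

Now for the numbers. In what follows, the level is B3LYP-D3(BJ)/def2-SVP in the gas phase and the energies are given in electronic energy, unless something else is named; a barrier is counted from the minimum at the reactant end of the path. Throughout, the bond orders are of Wiberg's kind, in the IAO basis and the charges are IAO charges.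

Where does the transition state lie? The transition state comes at 49% of the stretch of the path in which the bonds change. As for its position, judged by how far the bond changes have come, the transition state is central. Turn there to S3 and its two bonds to carbon: 49% into the stretch of the path in which the bonds change, the electronic energy at B3LYP-D3(BJ)/def2-SVP in the gas phase stands at 21.5 kcal/mol above the minimum at the reactant end of the path; C8-S3 is 2.10 Å long (bond order 0.49), C5-S3 is 2.49 Å long (0.27).

How high is the climb to that saddle point? The calculation gives a barrier in electronic energy above the minimum at the reactant end of the path at B3LYP-D3(BJ)/def2-SVP in the gas phase that comes to 21.5 kcal/mol. Right beside it stands a barrier in electronic energy above the minimum at the reactant end of the path at ωB97M-V/def2-TZVP//B3LYP-D3(BJ)/def2-SVP in the gas phase that comes to 37.7 kcal/mol.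

Which of the two carbon-sulfur bonds has come further at the transition state? C5-S3 is further along than C8-S3 at the transition state.

And do C8-S3 and C5-S3 change together or one after the other? Along the path C8-S3 lags behind C5-S3. Keep S3 in view here: C5-S3 is half changed at 38% of the stretch of the path in which the bonds change, and C8-S3 is half changed at 57% of that stretch. For the path as a whole, along the path the bonds change in one stage.

Then look again at C8-S3 and C5-S3: 99% into the stretch of the path in which the bonds change, the electronic energy at B3LYP-D3(BJ)/def2-SVP in the gas phase stands at 11.8 kcal/mol above the minimum at the reactant end of the path; C8-S3 is 2.61 Å long (bond order 0.15), C5-S3 is 3.02 Å long (0.03).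

The point at 99% of that stretch is not the path's end: its energy stands 8.3 kcal/mol above the minimum at the product end of the path. The calculation puts the whole step at a reaction energy in electronic energy between the minima at the two ends of the path at B3LYP-D3(BJ)/def2-SVP in the gas phase that comes to 3.5 kcal/mol. With the geometries unchanged, a better level, ωB97M-V/def2-TZVP, gives this step a reaction energy of +19.4 kcal/mol.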